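`O=[c:8]1[o:1][c:2](-c2cccc(OC(F)(F)F)c2)[n:9][s:3]1`

The question is what number stands for the barrier of this step, and how that number depends on the level of theory at which the energy of one and the same saddle point is taken.

The reacting atoms sit in a five-membered ring. C8 carries the exocyclic carbonyl oxygen and lies between O1 and S3. C2 lies between O1 and N9 and carries the aryl ring, which has a trifluoromethoxy group in the meta position. S3 and N9 are bonded to each other.

As drawn, the step runs `O=[c:8]1[o:1][c:2](-c2cccc(OC(F)(F)F)c2)[n:9][s:3]1>>O=[C:8]=[O:1].FC(F)(F)Oc1cccc([C:2]#[N+:9][S-:3])c1`. As drawn, from left to right, this step is a loss of carbon dioxide from a 1,3,4-oxathiazol-2-one to a nitrile sulfide.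

Two bonds break, C2-O1 and S3-C8. C8-O1 rises to a double bond in the carbon dioxide. In the other product, C2-N9 is drawn as a triple bond, N9 carries a formal positive charge and S3 a formal negative charge, while the aryl ring stays on C2.

One saddle point connects these two ends, and every barrier below belongs to it. How high is it? What does the same saddle point come to at other levels? Where does the step end in energy?

The answer needs a convention: what follows is electronic energy at ωB97M-V/def2-TZVP on geometries from B3LYP-D3(BJ)/def2-SVP in the gas phase wherever nothing else is named, with each barrier counted from the minimum at the reactant end of the path. On this footing the step faces a 42.8 kcal/mol barrier in electronic energy above the minimum at the reactant end of the path at ωB97M-V/def2-TZVP//B3LYP-D3(BJ)/def2-SVP in the gas phase.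

Now the geometries stay as they are, and only the level of the energy changes. With the saddle point and the minima on both sides kept as optimised at B3LYP-D3(BJ)/def2-SVP, the barrier in electronic energy above the minimum at the reactant end of the path in the gas phase comes to 34.9 kcal/mol at B3LYP-D3(BJ)/def2-SVP, 34.4 kcal/mol at B3LYP-D3(BJ)/def2-TZVP, 39.5 kcal/mol at M06-2X/6-311+G(d,p), 41.8 kcal/mol at ωB97X-D/def2-SVP and 42.8 kcal/mol at ωB97M-V/def2-TZVP.

Each of these figures can be set against the level that supplied the geometries. Within one functional, going from B3LYP-D3(BJ)/def2-SVP to B3LYP-D3(BJ)/def2-TZVP//B3LYP-D3(BJ)/def2-SVP, in electronic energy in the gas phase, moves the barrier, counted from the minimum at the reactant end of the path, by 0.5 kcal/mol, which counts as about the same. With a change of functional, going from B3LYP-D3(BJ)/def2-SVP to M06-2X/6-311+G(d,p)//B3LYP-D3(BJ)/def2-SVP, in electronic energy in the gas phase, raises the barrier, counted from the minimum at the reactant end of the path, by 4.6 kcal/mol. The remaining comparison runs the same way: going from B3LYP-D3(BJ)/def2-SVP to ωB97X-D/def2-SVP//B3LYP-D3(BJ)/def2-SVP, in electronic energy in the gas phase, raises the barrier, counted from the minimum at the reactant end of the path, by 6.9 kcal/mol.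

What remains is the end of the path, with carbon dioxide and the nitrile sulfide as the products. The step has a reaction energy in electronic energy between the minima at the two ends of the path at ωB97M-V/def2-TZVP//B3LYP-D3(BJ)/def2-SVP in the gas phase that comes to 18.2 kcal/mol. The path shows a reaction energy in electronic energy between the minima at the two ends of the path at B3LYP-D3(BJ)/def2-SVP in the gas phase that comes to 9.1 kcal/mol.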